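In the reactant `C=[CH:4][N@@H+:5]([C@H](C)N)[C-:7]=[CH2:6]` the ammonium nitrogen N5 carries four substituents: a hydrogen, the aminoethyl carbon with its methyl and amino groups, the vinyl group attached through C4, and the carbanionic carbon C7, which is doubly bonded to the methylene C6. The formal positive charge on N5 and the formal negative charge on C7 thus stand on directly bonded atoms. C4 is a vinylic carbon bearing one hydrogen, and its double bond runs to a terminal methylene group that takes no part in the drawn changes.

The product `C=[CH:4][C:7](=[CH2:6])[NH:5]C(C)N` shows what has to happen. The vinyl group leaves the nitrogen and arrives on the neighbouring carbon: N5-C4 breaks and C7-C4 forms, in the same step. Both formal charges vanish. N5 is left as a neutral amine nitrogen that still holds its hydrogen, the aminoethyl carbon and C7. C7 now carries three partners, namely N5, C4 and the methylene C6, and the two carbon-carbon double bonds are joined through the new bond into a diene chain with the nitrogen on an inner carbon.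

The whole reaction reads `C=[CH:4][N@@H+:5]([C@H](C)N)[C-:7]=[CH2:6]>>C=[CH:4][C:7](=[CH2:6])[NH:5]C(C)N`. The saddle point of this shift and the minima on both sides of it were optimised at B3LYP-D3(BJ)/def2-SVP in the gas phase; all other levels were applied as single points to these structures.

Two questions are open. How high is the climb from the charge-separated minimum to the saddle point of the vinyl migration? And by how much does this number differ when other levels evaluate the same structures?

One convention comes ahead of the energies: what follows is electronic energy at B3LYP-D3(BJ)/def2-SVP in the gas phase wherever nothing else is named, with each barrier counted from the minimum at the reactant end of the path.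

The shifts come ahead of the barriers, starting with the level that keeps the basis set of the geometry. Set against B3LYP-D3(BJ)/def2-SVP, B3LYP/def2-SVP//B3LYP-D3(BJ)/def2-SVP moves the barrier, counted from the minimum at the reactant end of the path, by 0.6 kcal/mol, which counts as about the same, both in electronic energy in the gas phase. Next is a level with another basis set as well: set against B3LYP-D3(BJ)/def2-SVP, M06-2X/def2-TZVP//B3LYP-D3(BJ)/def2-SVP raises the barrier, counted from the minimum at the reactant end of the path, by 2.4 kcal/mol, both in electronic energy in the gas phase. For the remaining level, set against B3LYP-D3(BJ)/def2-SVP, ωB97M-V/def2-TZVP//B3LYP-D3(BJ)/def2-SVP raises the barrier, counted from the minimum at the reactant end of the path, by 4.4 kcal/mol, both in electronic energy in the gas phase.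

Now the barriers themselves, in that order of levels: keeping the structures of the saddle point and of the minima on both sides as B3LYP-D3(BJ)/def2-SVP gave them, the barrier in electronic energy above the minimum at the reactant end of the path in the gas phase is 27.7 kcal/mol at B3LYP-D3(BJ)/def2-SVP, 27.1 kcal/mol at B3LYP/def2-SVP, 30.1 kcal/mol at M06-2X/def2-TZVP and 32.1 kcal/mol at ωB97M-V/def2-TZVP.

What remains is the energy change from one end of the path to the other. At the geometry's own level the calculation finds a -67.7 kcal/mol reaction energy in electronic energy between the minima at the two ends of the path at B3LYP-D3(BJ)/def2-SVP in the gas phase. The single points on these structures yield a -68.5 kcal/mol reaction energy in electronic energy between the minima at the two ends of the path at B3LYP/def2-SVP//B3LYP-D3(BJ)/def2-SVP in the gas phase. Then comes a -63.5 kcal/mol reaction energy in electronic energy between the minima at the two ends of the path at M06-2X/def2-TZVP//B3LYP-D3(BJ)/def2-SVP in the gas phase. The series closes with a -62.8 kcal/mol reaction energy in electronic energy between the minima at the two ends of the path at ωB97M-V/def2-TZVP//B3LYP-D3(BJ)/def2-SVP in the gas phase.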